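`C1CC1[N+:4](=[CH2:9])[O-:5].CC(=O)[C:7]#[CH:3]`

The bonds of this step change within a ring of five reacting atoms at the saddle point, C9, N4, O5, C3 and C7, in the reaction `C1CC1[N+:4](=[CH2:9])[O-:5].CC(=O)[C:7]#[CH:3]>>CC(=O)[C:7]1=[CH:3][O:5][N:4](C2CC2)[CH2:9]1`. The step drawn here, read from left to right, is a 1,3-dipolar cycloaddition of a nitrone to an alkyne. The nitrone `[CH2:9]=[N+:4]([O-:5])C1CC1` brings three of these atoms. Its nitrogen N4 carries a positive formal charge and its oxygen O5 a negative one. N4 is joined by a double bond to the methylene carbon C9 and by a single bond to O5, and its third substituent is a cyclopropyl group, attached through a ring carbon. C9 bears two hydrogens, and O5 is bonded to N4 alone. C9 and O5 are the two ends of the chain C9, N4, O5. The alkyne `[CH:3]#[C:7]C(C)=O` brings the other two atoms, C7 and C3, joined by a triple bond. It is a terminal alkyne: C3 bears one hydrogen, and C7 bears an acetyl group, attached through its carbonyl carbon. In the reaction as drawn, C9 meets the acetyl-bearing carbon and O5 meets the terminal carbon. Two bonds form: C9-C7 and O5-C3. In the same step, C9-N4 drops to a single bond and C7-C3 drops to a double bond. N4-O5 is drawn as a single bond on both sides of the arrow. The cyclopropyl ring and the carbonyl of the acetyl group are also drawn the same on both sides. The product `CC(=O)[C:7]1=[CH:3][O:5][N:4](C2CC2)[CH2:9]1` is drawn with no formal charges and holds a new five-membered ring of O5, N4, C9, C7 and C3: C7 now bears the acetyl group and C3 its hydrogen, with a double bond between these two carbons, C9 is a ring methylene, and N4 keeps the cyclopropyl group. Both barriers count from the separated molecules, at B3LYP-D3(BJ)/def2-SVP, with geometries and harmonic frequencies of that level, as ideal gases at 298.15 K and 1 atm each; in this class two molecules meet at the saddle point. The Gibbs free energy of activation is the electronic barrier plus the changes in zero-point energy and thermal enthalpy, plus the entropy term, which is minus the temperature times the change in entropy. A correction of +13.9 kcal/mol leads from 4.2 kcal/mol in electronic energy to 18.1 kcal/mol in free energy. Two molecules become one unit at the saddle point, so free motion turns into vibration: the entropy term alone comes to +12.9 kcal/mol. Four in five of 201 counted reactions of the class show a correction from +12.0 kcal/mol to +14.2 kcal/mol, median +13.1 kcal/mol; here it lies inside that range. Adding 13.1 kcal/mol to the electronic barrier of each of these reactions gave the one in free energy to within 1.1 kcal/mol in at least four cases in five: the margin to keep. Here: 17.3 kcal/mol by the sum, 18.1 kcal/mol by the calculation: 0.8 kcal/mol apart, inside the margin.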